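Bonds to make and break in `C[C:1]([CH:5]=[CH2:4])=[CH2:7].Fc1cccc(C[CH:9]=[O:3])c1>>C[C:1]1=[CH:5][CH2:4][O:3][C@@H:9](Cc2cccc(F)c2)[CH2:7]1`: the new bonds are C7-C9 and C4-O3. What gets broken is double-bond character. C9-O3 drops to a single bond, C7-C1 drops to a single bond, and C5-C4 drops to a single bond, while C1-C5 rises to a double bond.

Reading the left side: C7, C1, C5 and C4 make up the carbon chain of the diene, with the methyl group on C1 and a methylene end at both C7 and C4. The aldehyde carbon C9 is double-bonded to O3 and carries a methylene linked to the fluorinated benzene ring. On the right side, C1, C5, C4, O3, C9 and C7 are closed into a six-membered ring, with the methyl group on C1 and a stereocentre at C9.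

As drawn, from left to right, this step is a hetero-Diels-Alder reaction of a diene with a heterodienophile.

The saddle point and the minima on both sides were optimised at B3LYP-D3(BJ)/def2-SVP, and the other two levels in these notes are single points on those geometries. At the saddle point the reacting atoms form a ring of six atoms, and the shape is endo. Open questions for this one saddle point: how high is the barrier at each level, what reaction energy goes with each level, and how far does each single point sit from the geometry's own level?

For the numbers below, unless something else is named, an energy here is an electronic energy at B3LYP-D3(BJ)/def2-SVP in the gas phase and a barrier is counted from the separated molecules. The saddle point of this step comes out with a barrier of 18.6 kcal/mol above the separated molecules, in electronic energy at B3LYP-D3(BJ)/def2-SVP in the gas phase. The next single point on it gives a barrier of 23.7 kcal/mol above the separated molecules, in electronic energy at M06-2X/6-311+G(d,p)//B3LYP-D3(BJ)/def2-SVP in the gas phase. The remaining single point gives a barrier of 24.4 kcal/mol above the separated molecules, in electronic energy at ωB97X-D/6-311+G(d,p)//B3LYP-D3(BJ)/def2-SVP in the gas phase.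

Now the two ends of the path. Setting the product against the reactants, the calculation has a -29.3 kcal/mol reaction energy between the separate, relaxed molecules of the two sides, in electronic energy at B3LYP-D3(BJ)/def2-SVP in the gas phase. The next single points give a -30.0 kcal/mol reaction energy between the separate, relaxed molecules of the two sides, in electronic energy at M06-2X/6-311+G(d,p)//B3LYP-D3(BJ)/def2-SVP in the gas phase. The remaining ones give a -28.7 kcal/mol reaction energy between the separate, relaxed molecules of the two sides, in electronic energy at ωB97X-D/6-311+G(d,p)//B3LYP-D3(BJ)/def2-SVP in the gas phase.

Last, the shifts in the barrier, each taken against the level that produced the geometry. Set against B3LYP-D3(BJ)/def2-SVP, M06-2X/6-311+G(d,p)//B3LYP-D3(BJ)/def2-SVP raises the barrier, counted from the separated molecules, by 5.1 kcal/mol; both barriers are in electronic energy in the gas phase. For the remaining single point, set against B3LYP-D3(BJ)/def2-SVP, ωB97X-D/6-311+G(d,p)//B3LYP-D3(BJ)/def2-SVP raises the barrier, counted from the separated molecules, by 5.8 kcal/mol; both barriers are in electronic energy in the gas phase.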